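A: How high is the barrier in this molecule?
B: Start with the drawing: `c1([C@H]2[C@@H]([C@H](O)[C@@H](CO)O2)O)[cH:9][c:1]([c:3]2c(ncnn21)[NH2:4])-[c:5]1[cH:7]ccc[c:10]1[CH3:6]`.
A: Where do the numbers come from?
B: The source of both geometries and energies is OrbMol v2, a neural network potential.
A: What moves?
B: The benzene ring with its methyl group turns about C5-C1, against the fused core of the molecule. The sugar ring hangs on the carbon next to C9, and the amino group sits on the carbon next to C3. No bond forms or breaks: this is a biaryl-type turn through the plane.
A: Which atoms flank that bond?
B: Around C5-C1, C10 bears a methyl group, C7 bears a hydrogen, C3 belongs to a fused ring and C9 bears a hydrogen.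
A: The drawing leaves the passage open. Which atoms meet as the ring comes through, and how near do they get?
B: Where C10 passes C9, the nearest approach is H6···H9 at 2.01 Å. In the flat form C10 lines up with C9, and C7 with C3. Where C7 passes C3, the nearest approach is H7···H4 at 1.78 Å.
A: What do the ring planes do along the way?
B: Before the turn the angle between the two ring planes is about 70°, at the transition state 19°, after the turn about 70°. The torsion angle C10-C5-C1-C3 measures 156° at the saddle point.
A: Does the C5-C1 bond itself respond?
B: C5-C1 moves from 1.48 Å before the turn to 1.49 Å at the saddle point and to 1.48 Å after the turn.
A: And the angle at C1?
B: Before the turn the angle C5-C1-C9 is 127°, at the saddle point 123°, after the turn 127°.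
A: Now the energies: how high is it?
B: Barriers start from the first minimum, as gas-phase electronic energy, save where noted. The turn meets a 17.7 kcal/mol barrier in electronic energy, alongside a barrier of 20.4 kcal/mol in free energy at 298 K, low modes treated after Grimme. The barrier rests on a single initial conformer.
A: Do the start and the end differ in energy?
B: End minus start is 0.2 kcal/mol in electronic energy, too little to call one the lower. The free energy of the step at 298 K comes to 0.5 kcal/mol.
A: What stands behind these energies?
B: The potential approximates ωB97M-V with def2-TZVPD.
A: Did the calculation follow the other passage too?
B: A second flat form, C10 beside C3, was left out.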